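`CC[C:8](C(=O)OC)=[N+:4]=[N-:7].C[C:5]#[CH:6]>>CC[C@@:8]1(C(=O)OC)[N:4]=[N:7][CH:6]=[C:5]1C`

`CC[C:8](C(=O)OC)=[N+:4]=[N-:7].Cl[C:5]#[CH:6]>>CC[C@@:8]1(C(=O)OC)[N:4]=[N:7][CH:6]=[C:5]1Cl`

The two reactions drawn here belong to one class: read from left to right, each is a 1,3-dipolar cycloaddition of a diazo compound to an alkyne.

The single change between the two structures is the group on C5: a methyl group in the methyl member, a chlorine atom in the chloro member. The diazo compound is the same in both reactions. It is an ester in which C8 carries an ethyl group and the ester group and is bonded to the chain of N4 and N7, with the positive formal charge on N4 and the negative one on N7. The alkyne partner is propyne in the methyl member and chloroethyne in the chloro member; its triple bond joins C5 to C6, and C6 bears a hydrogen atom. In both members two new bonds form, C8-C5 and N7-C6, and no bond breaks outright. C8-N4 drops to a single bond, and C5-C6 is left as a double bond. The varied group therefore sits directly on C5, an atom that gains a bond. Each product is a five-membered ring of C8, N4, N7, C6 and C5, with double bonds between N4 and N7 and between C5 and C6. Its C8 is a ring carbon holding the ethyl group and the ester group.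

A gap is called only where it is larger than 1.0 kcal/mol; every barrier below is an electronic energy in the gas phase; the zero of both barriers is the separated molecules; no structure is optimised anew for either level: the geometries are those of B3LYP-D3(BJ)/def2-SVP.

The barriers at B3LYP-D3(BJ)/def2-SVP are 14.8 kcal/mol for the methyl member and 13.0 kcal/mol for the chloro member; the gap is 1.8 kcal/mol, and the lower barrier is the chloro member's.

At B3LYP-D3(BJ)/def2-TZVP, the methyl member has a barrier of 18.1 kcal/mol and the chloro member one of 16.3 kcal/mol: the two lie 1.8 kcal/mol apart, and the chloro member has the lower barrier.

Going from B3LYP-D3(BJ)/def2-SVP to B3LYP-D3(BJ)/def2-TZVP, the barrier of the methyl member moves by +3.3 kcal/mol, that of the chloro member by +3.3 kcal/mol: taken as the chloro member's barrier less the methyl member's, the gap is -1.8 kcal/mol before the change and after, no move to the tenth.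

Taking the counted pairs of the class together, 327 pairs of 313 reactions, the sizes of the moves have these medians: 2.4 kcal/mol for a barrier, 0.4 kcal/mol for a gap; for eight of ten gaps the move is 1.0 kcal/mol or less; among the 226 pairs with a called gap at B3LYP-D3(BJ)/def2-SVP the order is the same at B3LYP-D3(BJ)/def2-TZVP for 201, the other way round for 1 and too close to call for 24; the count holds this pair too.

Turning to a further pair of the class, the estimate of the gap at B3LYP-D3(BJ)/def2-TZVP is the gap at B3LYP-D3(BJ)/def2-SVP, to within 1.0 kcal/mol in eight cases of ten; the barriers themselves move at least twice as far: 2.4 kcal/mol in the median against 0.4 kcal/mol; none of these numbers says how accurate either level is.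

This pair's own move of the gap, 0.0 kcal/mol, lies within the 1.0 kcal/mol of eight in ten; the pair's order holds: the chloro member has the lower barrier at B3LYP-D3(BJ)/def2-SVP and at B3LYP-D3(BJ)/def2-TZVP.

How often such an estimate holds was counted on some computed cases of the class; for further cases it may hold less often.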